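Which groups sit on the reacting atoms? The reaction as drawn is `c1ccc([N-:9][N+:3]#[CH:4])cc1.CS(=O)(=O)/[CH:5]=[CH:2]/C>>CS(=O)(=O)[C@H:5]1[N:9](c2ccccc2)[N:3]=[CH:4][C@@H:2]1C`. One molecule carries a phenyl ring on N9; N9 is joined to N3, and N3 to C4, which bears one hydrogen. The other has a methylsulfonyl group on C5 and a methyl group on C2, with a double bond between these two carbons. The step drawn here, read from left to right, is a 1,3-dipolar cycloaddition of a nitrile imine to an alkene. Two new bonds are needed, C4-C2 and N9-C5, and the product is a five-membered ring. C2-C5 drops to a single bond, and N3-C4 drops from a triple to a double bond.

What could be foretold from this alone? From these structures one would expect the sulfonyl group to lower the barrier by pulling down the empty orbital of the alkene. The methyl group on C2 was expected to raise it again, and the phenyl group on N9 should make the dipole less reactive. The forecaster argued that two new sigma bonds in place of the pi bonds should make the step exothermic, and that losing the conjugation of the dipole with the phenyl group would temper this.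

What does the word barrier mean here? The setting, unless another is named: electronic energy, ωB97M-V/def2-TZVP//B3LYP-D3(BJ)/def2-SVP, the gas phase, with a barrier measured from the separated molecules. The calculation finds a 3.4 kcal/mol barrier at ωB97M-V/def2-TZVP//B3LYP-D3(BJ)/def2-SVP in the gas phase, in electronic energy, above the separated molecules. The blind forecast of 10.0 kcal/mol for the barrier in electronic energy above the separated molecules at ωB97M-V/def2-TZVP//B3LYP-D3(BJ)/def2-SVP in the gas phase proved 6.6 kcal/mol too high.

Is bare electronic energy the right thing to quote? With zero-point energy included, the saddle point stands at a 4.5 kcal/mol barrier at ωB97M-V/def2-TZVP//B3LYP-D3(BJ)/def2-SVP in the gas phase, in electronic energy with zero-point energy, above the separated molecules. The enthalpy of activation is the heat content of the saddle point minus that of the starting molecules, with vibrations and thermal motion included. Its value here is a 4.1 kcal/mol barrier at ωB97M-V/def2-TZVP//B3LYP-D3(BJ)/def2-SVP in the gas phase, in enthalpy, above the separated molecules. Going from electronic energy to enthalpy at B3LYP-D3(BJ)/def2-SVP in the gas phase moves the barrier, counted from the separated molecules, by 0.7 kcal/mol: the two values count as about the same.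

And free energy? The harmonic treatment yields a 17.7 kcal/mol barrier at ωB97M-V/def2-TZVP//B3LYP-D3(BJ)/def2-SVP in the gas phase, in free energy (harmonic, 1 atm), above the separated molecules. Going from electronic energy to free energy (harmonic, 1 atm) at B3LYP-D3(BJ)/def2-SVP in the gas phase raises the barrier, counted from the separated molecules, by 14.3 kcal/mol. Treating the low modes after Grimme brings an 18.7 kcal/mol barrier at ωB97M-V/def2-TZVP//B3LYP-D3(BJ)/def2-SVP in the gas phase, in free energy (low modes after Grimme, 1 atm), above the separated molecules. What does the standard state change? The harmonic figure for the other state is a 15.8 kcal/mol barrier at ωB97M-V/def2-TZVP//B3LYP-D3(BJ)/def2-SVP in the gas phase, in free energy (harmonic, 1 M), above the separated molecules, and the Grimme figure is a 16.8 kcal/mol barrier at ωB97M-V/def2-TZVP//B3LYP-D3(BJ)/def2-SVP in the gas phase, in free energy (low modes after Grimme, 1 M), above the separated molecules.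

From where should the count start? The two partners also form a complex, and the calculation counts from it as well. Electronic energy then yields a 7.8 kcal/mol barrier at ωB97M-V/def2-TZVP//B3LYP-D3(BJ)/def2-SVP in the gas phase, in electronic energy, above the complex of the two partners. The Grimme treatment yields a 9.7 kcal/mol barrier at ωB97M-V/def2-TZVP//B3LYP-D3(BJ)/def2-SVP in the gas phase, in free energy (low modes after Grimme, 1 atm), above the complex of the two partners. How far apart do the two zeros lie? Counted from the complex of the two partners the barrier in electronic energy at B3LYP-D3(BJ)/def2-SVP in the gas phase is 9.1 kcal/mol higher than counted from the separated molecules. The depth of the complex is no sharp number here: in a double-zeta basis close partners borrow each other's basis functions, and that lowers both the complex and the transition state by a few kcal/mol against the separated molecules.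

Where does the step lead? The path ends with a reaction energy of -60.2 kcal/mol at ωB97M-V/def2-TZVP//B3LYP-D3(BJ)/def2-SVP in the gas phase, in electronic energy, between the minima at the two ends of the path. The geometry method has a reaction energy of -53.9 kcal/mol at B3LYP-D3(BJ)/def2-SVP in the gas phase, in electronic energy, between the minima at the two ends of the path. The separated species give a reaction energy of -68.1 kcal/mol at ωB97M-V/def2-TZVP//B3LYP-D3(BJ)/def2-SVP in the gas phase, in electronic energy, between the separate, relaxed molecules of the two sides. On the energy of the whole step, the blind forecast of -42.0 kcal/mol for the reaction energy in electronic energy between the separate, relaxed molecules of the two sides at ωB97M-V/def2-TZVP//B3LYP-D3(BJ)/def2-SVP in the gas phase proved 26.1 kcal/mol too high.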